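Let us begin with what the forecaster could see: the structures, the bonds that change, the level, the medium and the question, and of the calculation's numbers nothing at all. We put the same drawing on the board, and the drawing is `CC(=O)OC[C:6]1=[C:3](Cl)[C:5](=[O:1])[C:10](=[O:7])[O:9]1>>CC(=O)OC[C:6]([C:3](Cl)=[C:5]=[O:1])=[O:9].[C-:10]#[O+:7]`. As drawn, from left to right, this step is a loss of carbon monoxide from a furan-2,3-dione to an alpha-oxoketene.

Let us read the ring before anything else. It has five atoms: O9, C6, C3, C5 and C10. C3 carries the chlorine, C6 carries the acetoxymethyl side chain, and C5 and C10 each carry a carbonyl oxygen, O1 and O7. C10 is bonded to C5 and to O9, and both of those bonds break in the same step, so C10 leaves with O7 as carbon monoxide. What stays behind is an open chain. O9-C6 rises to a double bond, C3-C6 drops to a single bond, and C5-C3 rises to a double bond, which gives the ketene end, while C10-O7 rises to a triple bond in the departing carbon monoxide.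

Now the forecaster's thinking, from these structures alone. The forecaster reasoned that the bond between the two carbonyl carbons would be the weakest in the ring. It expected C10-C5 to stretch a good way at the saddle point. It reasoned that lactone-type conjugation would hold O9-C10 back, with only a moderate elongation. The forecaster thought the product ketene would be only moderately stabilized, and it expected a barrier that heating could reach. The forecaster assumed an enthalpy change close to neutral, and it concluded that the transition state should be central.

Let us turn to the calculation, with the ground rules on the board: energies are given in free energy (harmonic, 1 M) at ωB97M-V/def2-TZVP//B3LYP-D3(BJ)/def2-SVP in the gas phase, unless something else is named, and a barrier is counted from the reactant at its lowest located minimum. For the loss of carbon monoxide the calculation gives a 26.5 kcal/mol barrier in free energy (harmonic, 1 M) above the reactant at its lowest located minimum at ωB97M-V/def2-TZVP//B3LYP-D3(BJ)/def2-SVP in the gas phase. The blind forecast of 34.0 kcal/mol for the barrier in free energy (harmonic, 1 M) above the reactant at its lowest located minimum at ωB97M-V/def2-TZVP//B3LYP-D3(BJ)/def2-SVP in the gas phase lies 7.5 kcal/mol over the calculated value. The balance between the two sides of the drawing is a reaction energy in free energy (harmonic, 1 M) between the separate, relaxed molecules of the two sides at ωB97M-V/def2-TZVP//B3LYP-D3(BJ)/def2-SVP in the gas phase that comes to 2.0 kcal/mol.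

Now the geometry, beginning with the bond from C10 to the ring oxygen. The optimised structures have O9-C10 at 1.39 Å at the reactant end of the path and O9-C10 at 2.16 Å at the transition state. The forecast of 1.75 Å for O9-C10 is 0.41 Å shorter than the calculated value. On to the other ring bond at C10, where we find C10-C5 at 1.56 Å at the reactant end of the path and C10-C5 at 2.13 Å at the transition state. The forecast of 2.05 Å for C10-C5 is 0.08 Å shorter than the calculated value and counts as a hit.

Lengths give us the shape, and the electrons come next. The bond orders are of Wiberg's kind, in the IAO basis and the charges are IAO charges, at B3LYP-D3(BJ)/def2-SVP. What do the two breaking bonds look like by this measure? The saddle point shows O9-C10 with a bond order of 0.19 at the transition state and C10-C5 with a bond order of 0.32. And the rest of the list? There we read O9-C6 with a bond order of 1.65, C10-O7 with a bond order of 2.43 and C5-C3 with a bond order of 1.43. Beside these stand C3-C6 with a bond order of 1.15 and C5-O1 with a bond order of 1.98.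

Where does the charge go? The departing carbon has C10 with a charge of 0.47 e at the reactant end of the path, set against C10 with a charge of 0.27 e at the transition state. The ring oxygen has O9 with a charge of -0.31 e at the reactant end of the path, set against O9 with a charge of -0.40 e at the transition state. Its neighbour on the other side of C10 has C5 with a charge of 0.30 e at the reactant end of the path, set against C5 with a charge of 0.43 e at the transition state.

What does the motion across the saddle look like? The calculation finds a single imaginary frequency of 183i cm-1. Within that mode, O9-C10 makes up 35% of the stretching of the two breaking bonds in the imaginary mode, while C10-C5 makes up 65% of the stretching of the two breaking bonds in the imaginary mode. The two breaking bonds show a synchronicity of 0.88 at the transition state. Along the path the bonds change in one stage.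

How far has each of the two bonds come on the way to its product value? O9-C10 has covered 81% of the way to its product bond order at the transition state, while C10-C5 has covered 64% of the way to its product bond order. O9-C10 is further along than C10-C5 at the transition state. On average the two breaking bonds stand at 72% of their change in bond order at the transition state. The blind forecast that the transition state would be central does not hold: this is a late transition state.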